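Start with the groups on the reacting atoms, as you see them in `O=C([C:3]#[N+:2][S-:5])C(F)(F)F` and `C/[CH:9]=[N:6]/C`: C3 carries a carbonyl group that bears a trifluoromethyl group, C9 carries a methyl group and a hydrogen, and N6 carries a methyl group. Here is the whole step with its labels: `O=C(C(F)(F)F)[C:3]#[N+:2][S-:5].C/[CH:9]=[N:6]/C>>C[C@@H:9]1[C:3](C(=O)C(F)(F)F)=[N:2][S:5][N:6]1C`. The step drawn here, read from left to right, is a 1,3-dipolar cycloaddition of a nitrile sulfide to an imine. This way round is one of two ways in which these two partners could add; calculation alone does not settle which way such partners take in an experiment.

What do you have on the left? One molecule holds a chain of carbon, nitrogen and sulfur: C3 is triple-bonded to N2, N2 bears a formal plus charge, and S5, bonded to N2, bears a formal minus charge. The other molecule has its double bond between C9 and N6. And on the right? You find one neutral molecule, built on a five-membered ring of C3, N2, S5, N6 and C9. Which bonds are new? C3-C9 forms, joining the two carbons, and S5-N6 forms, joining the sulfur to the imine nitrogen. What about the bonds already there? C3-N2, drawn triple on the left, is drawn double in the ring, and C9-N6 drops to a single bond. C9 now has four different neighbours and is drawn with one configuration.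

The comparison is of electronic energies in the gas phase; one set of geometries, optimised at B3LYP-D3(BJ)/def2-SVP, serves both levels; reaction energies are differences between the separate, relaxed molecules of the two sides. This step's reaction energy reads -41.0 kcal/mol at M06-2X/def2-TZVP and -45.9 kcal/mol at ωB97M-V/def2-TZVP, a shift of -4.9 kcal/mol. Over 69 counted steps of this class, the shift has a median of -4.5 kcal/mol, eight of ten from -5.3 kcal/mol to -3.7 kcal/mol; this step, not one of those counted, lies inside that span. On a further step of the class, take 4.5 kcal/mol off its reaction energy at M06-2X/def2-TZVP to estimate the one at ωB97M-V/def2-TZVP, give or take 0.8 kcal/mol (how far that span reaches from its median); such a margin covers the move from one level to the other and says nothing of the error left at the second. Applied to this step, the rule turns -41.0 kcal/mol into -45.5 kcal/mol (less 4.5 kcal/mol), against -45.9 kcal/mol at ωB97M-V/def2-TZVP; the difference, 0.4 kcal/mol, is inside the margin.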